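Look at the two reactants as drawn before you think about any number. One is `CC(C)(N)[N:3]=[C:8]=O`: N3 is doubly bonded to C8, C8 is doubly bonded to an oxygen, and N3 also carries a saturated carbon that bears two methyl groups and an amino group. The other is `C=[CH2:5]`, plain ethylene, in which C5 is one of the two alkene carbons and H5 one of its hydrogens. The product is a single molecule, `C=[CH:5][C:8](=O)[NH:3]C(C)(C)N`.

Which bonds have to change? C8-C5 forms, N3-H5 forms, and C5-H5 breaks. Between the drawn reactant and the drawn product, N3-C8 drops to a single bond. How many atoms take part? Four: C5, H5, N3 and C8 make a ring of four atoms at the transition state.

What would you expect from the structures alone? A forecaster who saw only the drawings reasoned that nothing polar or basic assists the hydrogen shift. It thought that the vinylic bond to hydrogen is a strong one, and it thought that the alkene is only a weak nucleophile. The forecaster judged the substituent on N3 to be a spectator. The forecaster reasoned that the four-membered arrangement has to be paid for while C8 bends from linear toward trigonal, so it expected a high barrier. It pictured H5 as a bridging atom, with the breaking bond expected to be clearly stretched and the forming bond to nitrogen expected to be still long. It also reasoned that the bond from carbon to hydrogen gives up bond order easily on stretching, so the break should be further along than the new bond to N3.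

Now the saddle point itself. How long are the three bonds there? The calculation gives C8-C5 at 1.74 Å and N3-H5 at 1.49 Å and C5-H5 at 1.27 Å at the transition state. On the bond to nitrogen: the forecast of 1.32 Å for N3-H5 is 0.17 Å shorter than the calculated value. On the bond that breaks: the forecast of 1.42 Å for C5-H5 is 0.15 Å longer than the calculated value and counts as a hit.

Lengths of different kinds of bond are awkward to set side by side, and bond orders help you here. A word on what they mean: the bond orders are of Wiberg's kind, in the IAO basis and the charges are IAO charges, at B3LYP-D3(BJ)/def2-SVP on the data set's geometries. How far has each bond come? For the carbon-carbon bond, C8-C5 has made 61% of its change in bond order at the transition state. For the two bonds to hydrogen, C5-H5 has made 50% of its change in bond order, and N3-H5 has made 32% of its change in bond order. On the two forming bonds: C8-C5 is further along than N3-H5 at the transition state. On the two bonds to H5: the blind forecast that C5-H5 would be further along than N3-H5 at the transition state has the numbers leaning in its favour: they put C5-H5 ahead, though not by enough on every measure for a firm call. And the bond inside the heterocumulene? The calculation finds an N3-C8 bond order of 1.49 at the transition state. Where does the saddle point stand between the two sides? On that question, on average the three forming and breaking bonds stand at 48% of their change in bond order, and the transition state is central.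

Is the four-membered ring polarised? The calculation puts 0.44 e on C8 at the transition state and -0.31 e on C5, the two atoms of the new carbon-carbon bond. It puts -0.45 e on N3 and 0.28 e on H5, the two atoms of the new bond to hydrogen.

Only now do you need energies, and they need a convention: barriers are counted from the separate reactants, each as the data set optimised it on its own; unless something else is named they are given in electronic energy, in the gas phase, at B3LYP-D3/TZVP. The RGD1 data set gives the energies, at B3LYP-D3/TZVP; ours, on the set's geometries, are the bond orders and charges, at B3LYP-D3(BJ)/def2-SVP; the set assigned the saddle point to this reaction with a trained classifier, and it reports no path followed from it at a DFT level. How high is the climb? The calculation gives a barrier in electronic energy at B3LYP-D3/TZVP in the gas phase (above the separate reactants, each as the data set optimised it on its own) that comes to 61.7 kcal/mol. On the barrier: the blind forecast of 52.0 kcal/mol for the barrier in electronic energy at B3LYP-D3/TZVP in the gas phase (above the separate reactants, each as the data set optimised it on its own) lies 9.7 kcal/mol under the calculated value. How do the two sides compare? The calculation gives a reaction energy in electronic energy at B3LYP-D3/TZVP in the gas phase (between the molecules of the two sides, each as the data set optimised it on its own) that comes to -17.2 kcal/mol. And the way back, from the amide to the two reactants? For that the calculation gives a reverse barrier in electronic energy at B3LYP-D3/TZVP in the gas phase (above the product as the data set optimised it on its own) that comes to 78.9 kcal/mol.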